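Let us put the two structures side by side, `C[C:5](=O)[CH:8](N)N[CH:4]=[O:3]` on the left and `C[C:5](=O)[O:3][CH:4]1N[CH:8]1N` on the right, and begin where the forecaster began. The forecaster pictured an acetyl group sliding from carbon to oxygen while a small ring closes in the same motion. We can read the bookkeeping off the drawing. C8-C5 breaks, which frees the acetyl carbon from the carbon that carries the amino group. C5-O3 forms, which turns the ketone into an ester. C8-C4 forms, and with the nitrogen that already joins these two carbons we get a ring of three atoms in the drawn product.

How high should the climb be? The forecaster reasoned that cutting a carbon-carbon bond with no leaving group and no charged centre to push would cost a great deal. It reasoned that the new bond to oxygen would pay back only once the acetyl carbon had already bent toward O3. The forecaster thought that the small ring would offer a weak new bond and little pull toward the product. The amino group and the amide nitrogen were expected to help somewhat, and the forecaster judged that this help would leave the main cost standing. A costly step was therefore expected.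

For the geometry, the forecaster assumed that both new bonds would still be stretched well beyond their final lengths at the saddle point. The forecaster judged bond making and bond breaking to be level in progress, so it expected a transition state midway along the path.

Now we turn to the computed saddle point, where the reacting atoms form a ring of four atoms. For the ring-closing contact the optimised structure has a C8-C4 distance of 1.91 Å at the transition state. On this distance, the forecast of 2.10 Å for C8-C4 is 0.19 Å longer than the calculated value. The acetyl carbon and its new oxygen partner show a C5-O3 distance of 1.82 Å. The forecast of 1.92 Å for C5-O3 is 0.10 Å longer than the calculated value and counts as a hit. Between the acetyl carbon and its old carbon partner we find a C8-C5 distance of 2.42 Å.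

Next we ask how far each bond has come, and one convention is needed: by bond order is meant the Wiberg bond order in the IAO basis, by charge the IAO charge, at B3LYP-D3(BJ)/def2-SVP. For the bond that is given up, C8-C5 has covered 83% of the way to its product bond order at the transition state. For the two new ones, C8-C4 has covered 35% of the way to its product bond order, and C5-O3 has covered 35% of the way to its product bond order. The breaking bond is thus ahead of the forming ones, so the guess that they would be level in progress does not hold. Over all of them, on average the three forming and breaking bonds stand at 51% of their change in bond order. Regarding the place of the saddle point on the path, the blind forecast that the transition state would be central holds: the transition state is central.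

That leaves the energy, and again we fix our terms: barriers are counted from the minimum at the reactant end of the path; unless something else is named they are given in electronic energy, in the gas phase, at ωB97M-V/def2-TZVP//B3LYP-D3(BJ)/def2-SVP. The calculation gives a barrier of 93.0 kcal/mol in electronic energy above the minimum at the reactant end of the path at ωB97M-V/def2-TZVP//B3LYP-D3(BJ)/def2-SVP in the gas phase. As to that height, the blind forecast of 57.0 kcal/mol for the barrier in electronic energy above the minimum at the reactant end of the path at ωB97M-V/def2-TZVP//B3LYP-D3(BJ)/def2-SVP in the gas phase lies 36.0 kcal/mol under the calculated value.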